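What has to happen to the bonds in `CC(=O)[C@H:9]([O:5][C:2](C)=[O:6])[CH2:7]c1ccccc1>>C[C:2]([OH:6])=[O:5].CC(=O)/[CH:9]=[CH:7]\c1ccccc1`, and how far along its path does the saddle point of this step lie?

Let us start with the bonds that must be made and broken. H7-O6 forms, H7-C7 breaks and C9-O5 breaks: one new bond appears and two are lost. Now let us put names to the structures. The left side holds a single molecule, the acetate ester `CC(=O)O[C@H](Cc1ccccc1)C(C)=O`, which also carries a ketone. The right side holds two molecules: acetic acid, `CC(=O)O`, and the unsaturated ketone `CC(=O)/C=C\c1ccccc1`.

As drawn, from left to right, this step is an ester pyrolysis (syn elimination of an acid from a carboxylic or carbonic ester).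

Take the ester group of the reactant piece by piece. C2 is its carbonyl carbon and carries a methyl group. O6 is the oxygen doubly bonded to C2, and O5 is the singly bonded oxygen that links C2 to C9. Now look at C9, the carbon on the alcohol side of the ester. Besides O5, it bears one hydrogen, an acetyl group and C7, and it is drawn as a stereocentre. The carbon that gives up its oxygen therefore sits directly beside a ketone carbonyl. C7 is a methylene carbon. It carries the phenyl group, H7 and a second hydrogen. The phenyl group therefore stands on the carbon that gives up a hydrogen.

Next, follow the atoms across the arrow. H7 moves from C7 to O6, and the acetate unit separates from C9. C7-C9 rises to a double bond. O5-C2 rises to a double bond, and C2-O6 drops to a single bond. The two oxygens thereby trade roles: O6, the carbonyl oxygen of the ester, becomes the hydroxyl oxygen of acetic acid, and O5, the linking oxygen, becomes its carbonyl oxygen. The stereocentre at C9 is gone. The alkene is drawn with the acetyl group on C9 and the phenyl group on C7 on the same side of the new double bond. At the saddle point, the reacting atoms H7, O6, C2, O5, C9 and C7 form a ring of six atoms.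

How far a bond has come means the share that it has made of its change in Wiberg bond order between the path's two ends; energies are electronic, at B3LYP-D3(BJ)/def2-SVP, in the gas phase, counted from the minimum at the reactant end of the path. 43.0 kcal/mol up to the saddle point, +5.7 kcal/mol from end to end of the path. At the saddle point H7-O6 measures 1.22 Å (bond order 0.44), H7-C7 measures 1.40 Å (bond order 0.39) and C9-O5 measures 1.85 Å (bond order 0.46). There the three forming and breaking bonds have come 54% of their way on the mean; in its class, 208 steps computed alike, the median is 53% and eight of ten lie between 50% and 55%: this step lies at the upper edge of that span, within a point of its end. Up to a reaction energy of +8.8 kcal/mol, their median, these steps make up the less uphill half, with saddle points at a median of 52%; the other half at 53%: within a point of each other: in this class the two halves do not part; this step is of the less uphill half. Three classes, computed alike and ordered by their median reaction energies, each with that median and, behind it, the median of how far the bonds have come at its saddle points: 97 steps of the kind a gas-phase shift of a hydrogen from oxygen to silicon within the Lewis adduct of a silylene with a single water or alcohol molecule, the second half of the insertion into the O-H bond: -55.3 kcal/mol, 60%; 34 steps of the kind a Diels-Alder reaction of a 2-pyrone with an alkene: -13.6 kcal/mol, 40%; this step's own class, 208 steps: +8.8 kcal/mol, 53%. On a next step of this step's class allow for 3 points to either side of the class's median: eight of ten or more of its steps lie within that. At the more reliable ωB97M-V/def2-TZVP the median reaction energy for the Diels-Alder reaction of a 2-pyrone with an alkene would be about -21 kcal/mol in place of -13.6 kcal/mol.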